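We start by looking at what sits around the ring in `CC[C@H:8]1[C:9](=O)[CH:3]=[C:1]1Cl>>CC/[CH:8]=[C:1](\Cl)[CH:3]=[C:9]=O`. C8 carries an ethyl group and a hydrogen, and it is bonded to the carbonyl carbon C9 and to C1. C1 carries the chlorine and is double-bonded to C3, which carries a hydrogen and is joined to C9. That makes a four-membered ring of C8, C9, C3 and C1. Reading across to the right-hand side, C9-C8 breaks, C1-C8 rises to a double bond, C9-C3 rises to a double bond and C3-C1 drops to a single bond. The step drawn here, read from left to right, is an electrocyclic ring opening of a cyclobutenone to a vinylketene.

How high should this climb be? The forecaster reasoned that the carbonyl at C9 should assist the opening of the bond next to it. It reasoned that the ketene system would already be partly formed at the transition state. It judged that the chlorine on C1 should neither strongly stabilise nor strongly destabilise that transition state. For the two ends, the forecaster reasoned that opening the four-membered ring should be offset by trading a ketone carbonyl and a ring sigma bond for a less stable ketene. The forecaster expected the open vinylketene to lie above the ring in electronic energy.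

We settle our ground first: what follows is electronic energy at ωB97M-V/def2-TZVP on geometries from B3LYP-D3(BJ)/def2-SVP in the gas phase wherever nothing else is named, with each barrier counted from the reactant at its lowest located minimum. For the saddle point of the opening, the calculation finds a barrier in electronic energy above the reactant at its lowest located minimum at ωB97M-V/def2-TZVP//B3LYP-D3(BJ)/def2-SVP in the gas phase that comes to 26.6 kcal/mol. The blind forecast of 28.0 kcal/mol for the barrier in electronic energy above the reactant at its lowest located minimum at ωB97M-V/def2-TZVP//B3LYP-D3(BJ)/def2-SVP in the gas phase came out 1.4 kcal/mol too high, which counts as a hit.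

Now we walk through the kinds of energy. Zero-point energy brings us to a barrier in electronic energy with zero-point energy above the reactant at its lowest located minimum at ωB97M-V/def2-TZVP//B3LYP-D3(BJ)/def2-SVP in the gas phase that comes to 24.9 kcal/mol. The enthalpy of activation is the enthalpy of the saddle point minus that of the reactant: the bare electronic gap plus the zero-point and thermal terms of both. On the board we write a barrier in enthalpy above the reactant at its lowest located minimum at ωB97M-V/def2-TZVP//B3LYP-D3(BJ)/def2-SVP in the gas phase that comes to 24.9 kcal/mol. Free energy with harmonic modes gives a barrier in free energy (harmonic, 1 atm) above the reactant at its lowest located minimum at ωB97M-V/def2-TZVP//B3LYP-D3(BJ)/def2-SVP in the gas phase that comes to 24.7 kcal/mol. Treating the low modes after Grimme, we have a barrier in free energy (low modes after Grimme, 1 atm) above the reactant at its lowest located minimum at ωB97M-V/def2-TZVP//B3LYP-D3(BJ)/def2-SVP in the gas phase that comes to 24.8 kcal/mol. Turning to the standard state, we write a barrier in free energy (harmonic, 1 M) above the reactant at its lowest located minimum at ωB97M-V/def2-TZVP//B3LYP-D3(BJ)/def2-SVP in the gas phase that comes to 24.7 kcal/mol. Its partner with Grimme's low modes is a barrier in free energy (low modes after Grimme, 1 M) above the reactant at its lowest located minimum at ωB97M-V/def2-TZVP//B3LYP-D3(BJ)/def2-SVP in the gas phase that comes to 24.8 kcal/mol.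

Now to where the step leads. The step has a reaction energy of -0.1 kcal/mol in electronic energy between the minima at the two ends of the path at ωB97M-V/def2-TZVP//B3LYP-D3(BJ)/def2-SVP in the gas phase. The same ends show a reaction energy of -1.8 kcal/mol in electronic energy between the minima at the two ends of the path at B3LYP-D3(BJ)/def2-SVP in the gas phase. The two sides show a reaction energy of -1.0 kcal/mol in electronic energy between the separate, relaxed molecules of the two sides at ωB97M-V/def2-TZVP//B3LYP-D3(BJ)/def2-SVP in the gas phase. The blind forecast of 6.0 kcal/mol for the reaction energy in electronic energy between the separate, relaxed molecules of the two sides at ωB97M-V/def2-TZVP//B3LYP-D3(BJ)/def2-SVP in the gas phase came out 7.0 kcal/mol too high.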